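What sits on the reacting atoms of `C[C:1]1=[C:8](c2cccc(Cl)c2)[N:3](C)[C:7](=[O:4])[C:5]1=O`? You find a methyl group on N3, a methyl group on C1, and on C8 a phenyl ring that carries chlorine at a meta position. Across the arrow you have `C[C:1](/[C:8](c1cccc(Cl)c1)=[N:3]/C)=[C:5]=O` and `[C-:7]#[O+:4]`. As drawn, from left to right, this step is a loss of carbon monoxide from a pyrrole-2,3-dione to an imidoylketene.

Now read the reactant with me. The ring of the reactant has five atoms, and one of them is nitrogen. Which atoms flank N3? C8 and C7. C8 is joined to C1 by a double bond, and C1 is joined to C5. C5 and C7 are adjacent carbonyl carbons: C7 bears O4, and C5 bears an oxygen with no label.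

Which bonds are gone on the product side? N3-C7 breaks and C7-C5 breaks, and you see that C7 then has O4 as its one partner. Which bonds are new? No two atoms that were apart in the reactant become bonded; what you get are changed bond orders among atoms already joined. N3-C8 rises to a double bond, C1-C8 drops to a single bond, and C5-C1 rises to a double bond. What do you see at C5 in the open chain? It has two double bonds, one to C1 and one to its oxygen, and that is the ketene end. At the other end, N3 now has two neighbours, C8 and its methyl carbon. And C7-O4? It is drawn double in the reactant and triple in carbon monoxide, with a formal negative charge on C7 and a formal positive charge on O4.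

Both levels are run on one set of geometries, from B3LYP-D3(BJ)/def2-SVP; a reaction energy is the difference between the separate, relaxed molecules of the two sides; the energies are electronic, in the gas phase. The reaction energy of this step is 42.6 kcal/mol at B3LYP-D3(BJ)/def2-SVP, 33.2 kcal/mol at B3LYP-D3(BJ)/def2-TZVP; the shift is -9.4 kcal/mol. In this class, with 226 steps counted, shifts run from -9.6 kcal/mol to -8.5 kcal/mol in eight cases of ten, with a median of -9.1 kcal/mol; this step, one of those counted, lies inside that span. Given a further step of the class, take 9.1 kcal/mol off the value at B3LYP-D3(BJ)/def2-SVP, and the result estimates that step's reaction energy at B3LYP-D3(BJ)/def2-TZVP; 0.6 kcal/mol is the margin (how far that span reaches from its median); what the margin covers is the shift's spread among the counted steps, not the error of either level. Worked on this step, 42.6 kcal/mol less 9.1 kcal/mol makes 33.5 kcal/mol; the value computed at B3LYP-D3(BJ)/def2-TZVP is 33.2 kcal/mol; the difference, 0.3 kcal/mol, is inside the margin.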